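How high is the barrier for this pair of partners, and what do the two changing bonds look like at the top of it?

The step as drawn: `CCOC(c1coc2c1c([c:6]([O-:1])c(CN(C)C)c2)Cl)=O.c1cc(ccc1[CH2:3][Br:2])F>>[c:6]1([O:1][CH2:3]c2ccc(F)cc2)c(cc2occ(c2c1Cl)C(=O)OCC)CN(C)C.[Br-:2]`

As drawn, the step is a displacement of halide from an alkyl halide by an aryloxide.

Reading the structures. In the substrate, O1 carries the formal negative charge and sits on C6 of a six-membered ring. That ring is fused to a five-membered ring that holds a ring oxygen and bears the ethyl ester group. Both ring neighbours of C6 carry substituents: chlorine on one, a dimethylaminomethyl group on the other. In the fluorobenzyl bromide, C3 is a methylene carbon holding Br2 and a ring with fluorine para to it. Two bonds are in play: O1-C3 forms and C3-Br2 breaks, which gives the neutral ether and bromide.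

A note on terms for later: GFN2-xTB provided both the charges and the Wiberg bond orders.

Open questions: how stretched is C3-Br2 at the transition state, and how close are O1 and C3 there? For the bond that breaks, the computation returns C3-Br2 measuring 1.98 Å at the path's reactant end. The saddle point shows 2.08 Å for O1-C3 and 2.46 Å for C3-Br2 in the transition structure. Beside those two lengths stands O1-C3 measuring 1.45 Å at the product end of the path.

What bond orders go with these lengths? The transition state has a bond order of 0.27 for O1-C3 at the saddle point and a bond order of 0.49 for C3-Br2. And does the link between O1 and its ring change as well? The same structure has a bond order of 1.33 for C6-O1.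

Which partner gives electrons here? The substrate has given up charge at the transition state, and the fluorobenzyl bromide has taken up charge at the transition state.

Now the height, the thing I asked about at the top of these notes.

OrbMol v2 (a neural network potential) gave the structures and energies.

The scale is gas-phase free energy (Grimme's treatment of low modes, 1 atm and 298 K), from the complex of the two partners, if nothing else is said.

For this pair, the calculation puts the step at a 14.4 kcal/mol barrier. The path was followed from one starting conformer. The potential was trained to match ωB97M-V in def2-TZVPD.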